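The bonds to make and break can be read off `C[C:9]1=[CH:11][CH:5]=[C:13](C(=O)C(F)(F)F)[CH2:7][CH2:4]1.N#C/[CH:3]=[CH:12]/C#N>>C[c:9]1[cH:11][cH:5][c:13](C(=O)C(F)(F)F)[cH:7][cH:4]1.N#C[CH2:3][CH2:12]C#N`: H7-C7 and C4-H4 break, while H7-C3 and H4-C12 form. The step drawn here, read from left to right, is a transfer of two hydrogens from a dihydroarene to an alkene, drawn as one step. Partner A is `C[C:9]1=[CH:11][CH:5]=[C:13](C(=O)C(F)(F)F)[CH2:7][CH2:4]1`, which bears C4, C5, H4, C7, H7, C9, C11 and C13, and partner B is `N#C/[CH:3]=[CH:12]/C#N`, which bears C3 and C12. Partner A is a six-membered ring. The two hydrogens that leave it sit on neighbouring ring carbons, C7 and C4. C7 is bonded to C13, which carries the trifluoroacetyl group, and C4 is bonded to C9, which carries the methyl group. In partner B, C3 and C12 are joined by a double bond, and each of them carries a cyano group. On the product side the ring has become a benzene ring, and C3-C12 drops to a single bond. That leaves plain questions. Do both hydrogens travel at once? How far has each bond got at the saddle point, and where does that point lie between the two ends? Which partner gives up electrons? How high is the climb, and where does the step end?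

Take the geometry. The two hydrogens begin with an H7-C7 distance of 1.10 Å at the reactant end of the path and a C4-H4 distance of 1.11 Å. The optimised saddle point has H7-C3 at 1.45 Å and H4-C12 at 1.49 Å and H7-C7 at 1.30 Å and C4-H4 at 1.29 Å at the transition state.

Next comes the progress of each bond. By bond order is meant the Wiberg bond order in the IAO basis, by charge the IAO charge, at B3LYP-D3(BJ)/def2-SVP. Along the path H7-C7 and C4-H4 change together, and along the path H7-C3 and H4-C12 change together. H7-C7 and C4-H4 are about equally far along at the transition state, and H7-C3 and H4-C12 are about equally far along at the transition state. On the question of position, the four forming and breaking bonds have made 42% of their change in bond order on average at the transition state, and the saddle point is central. Charge also moves between the two molecules: partner A has given up 0.26 e of charge at the transition state, and partner B has taken up 0.26 e of charge at the transition state.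

Now the height of the climb. What follows is free energy (harmonic, 1 M) at ωB97M-V/def2-TZVP on geometries from B3LYP-D3(BJ)/def2-SVP in the gas phase, with each barrier counted from the separated molecules, wherever nothing else is named. For this step the calculation gives a 37.6 kcal/mol barrier above the separated molecules, in free energy (harmonic, 1 M) at ωB97M-V/def2-TZVP//B3LYP-D3(BJ)/def2-SVP in the gas phase. What does bending each partner into shape cost? The electronic distortion energy of partner B at B3LYP-D3(BJ)/def2-SVP in the gas phase, 13.0 kcal/mol, is smaller than that of partner A, 34.4 kcal/mol. The 34.4 kcal/mol of electronic energy to distort partner A, the 13.0 kcal/mol of electronic energy to distort partner B and the electronic interaction energy of -26.6 kcal/mol between them add up to the barrier of 20.8 kcal/mol in electronic energy above the separated molecules at B3LYP-D3(BJ)/def2-SVP in the gas phase. And which pairing of orbitals lies closer? The gap from the HOMO of partner B to the LUMO of partner A at B3LYP-D3(BJ)/def2-SVP, 6.1 eV, is larger than the gap from the HOMO of partner A to the LUMO of partner B at B3LYP-D3(BJ)/def2-SVP, 3.3 eV. Where does the step end? In the calculation, it closes with a -34.0 kcal/mol reaction energy between the separate, relaxed molecules of the two sides, in free energy (harmonic, 1 M) at ωB97M-V/def2-TZVP//B3LYP-D3(BJ)/def2-SVP in the gas phase.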